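Read as drawn, `CO[B:5](OC)[CH2:9][CH:6]=[CH2:7].FC(F)[CH:3]=[O:1]>>CO[B:5](OC)[O:1][C@@H:3](C(F)F)[CH2:7][CH:6]=[CH2:9]` places boron, B5, on the methylene carbon C9 of one molecule and a difluoromethyl group on the carbonyl carbon C3 of the other. As drawn, from left to right, this step is an allylboration of an aldehyde. Two molecules stand on the left. The first, `[CH2:7]=[CH:6][CH2:9][B:5](OC)OC`, is a dimethyl allylboronate: B5 bears two methoxy groups and the allyl unit, which is bound through C9 and ends in the alkene carbons C6 and C7. The second, `[O:1]=[CH:3]C(F)F`, is an aldehyde in which C3 carries one hydrogen and is double-bonded to O1. One molecule stands on the right, `[CH2:9]=[CH:6][CH2:7][C@@H:3]([O:1][B:5](OC)OC)C(F)F`, a borate ester with a terminal alkene. Two bonds are new on the product side: C7-C3 forms between the two carbon skeletons, and B5-O1 forms between boron and the carbonyl oxygen of the aldehyde. One bond is gone: C9-B5 breaks. Within the allyl unit, C6-C9 rises to a double bond and C7-C6 drops to a single bond, while O1-C3 also drops to a single bond. The allyl unit is therefore bound through C7 on the right, and C9 is now the terminal alkene carbon. In the product, C3 is a stereocentre, drawn in one configuration, and bears O1, C7, a hydrogen and the difluoromethyl group. B5 is bound to three oxygens there. The two reaction energies told here are taken between the separate, relaxed molecules of the two sides, as the product side's energy less the reactant side's; the geometries, the harmonic frequencies and the energies all come from one level, B3LYP-D3(BJ)/def2-SVP in the gas phase; the class is one in which two molecules become one; free energies are for ideal gases at 298.15 K, each species at 1 atm. This step's reaction energy is -54.3 kcal/mol in electronic energy and -37.2 kcal/mol in free energy: a correction of +17.1 kcal/mol. By itself the entropy term is +13.9 kcal/mol: of two molecules' translation and rotation only one molecule's is left in the product; zero-point energy and thermal enthalpy make up the other +3.2 kcal/mol of the correction. Over all 22,021 computed steps in which two molecules become one, whatever their class, none larger than 28 non-hydrogen atoms, +18.1 kcal/mol is the median correction, and from +16.1 kcal/mol to +19.7 kcal/mol lie four in five; for a similar step of a class not counted here: add 18.1 kcal/mol to its electronic reaction energy; margin 2.0 kcal/mol. That count is mostly of cycloadditions, though, and a whole class of any kind can lie outside its margin, often at about 15 kcal/mol. The 98 steps counted for this class have their median correction at +16.9 kcal/mol, and four in five of the corrections lie between +15.9 kcal/mol and +18.5 kcal/mol; the step told here stands inside that range. To estimate the reaction energy in free energy of a further step of this class, add 16.9 kcal/mol to its electronic reaction energy and allow 1.6 kcal/mol, that range's farthest reach from its median; it is the correction's spread that the margin measures: how accurate the reaction energy is at this level is another matter. On this step, by the count of molecules alone, -54.3 kcal/mol plus 18.1 kcal/mol gives -36.2 kcal/mol, 1.0 kcal/mol from the computed -37.2 kcal/mol: inside the count's margin of 2.0 kcal/mol. By the class's rule the estimate is -54.3 kcal/mol plus 16.9 kcal/mol, or -37.4 kcal/mol: a gap of 0.2 kcal/mol to the computed -37.2 kcal/mol, inside that rule's margin of 1.6 kcal/mol; the nearer estimate is the class's.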